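`C[C:5](C#N)=[N+:3]=[N-:8].C1CC[C:6](=[S:9])CC1`

Two new bonds have to be made, C5-S9 and N8-C6, and you can read them straight off the step `C[C:5](C#N)=[N+:3]=[N-:8].C1CC[C:6](=[S:9])CC1>>C[C@@:5]1(C#N)[N:3]=[N:8][C:6]2(CCCCC2)[S:9]1`. The step drawn here, read from left to right, is a 1,3-dipolar cycloaddition of a diazo compound to a thiocarbonyl group. What are you looking at on the left? The diazo compound `C[C:5](C#N)=[N+:3]=[N-:8]` has C5 double-bonded to N3 and N3 double-bonded to the end nitrogen N8; N3 carries the positive formal charge and N8 the negative one. Its partner `[S:9]=[C:6]1CCCCC1` is a six-membered carbon ring with S9 double-bonded to C6. And on the right? The product `C[C@@:5]1(C#N)[N:3]=[N:8][C:6]2(CCCCC2)[S:9]1` is a five-membered ring of C5, N3, N8, C6 and S9, with a double bond between N3 and N8 and no formal charges. What, then, has to be broken? No bond is lost outright: C5-N3 drops to a single bond, and S9-C6 drops to a single bond. What sits at the reacting atoms? C5 carries a methyl group and a cyano group, and the product is drawn with one configuration at that carbon. In the product, C6 belongs to both rings, the new one and the six-membered carbon ring. Reaction energies are differences between the separate, relaxed molecules of the two sides; one set of geometries, optimised at B3LYP-D3(BJ)/def2-SVP, serves both levels; all energies are electronic energies in the gas phase. This step's reaction energy reads -18.0 kcal/mol at B3LYP/def2-SVP and -27.7 kcal/mol at B3LYP-D3(BJ)/def2-SVP: a shift of -9.7 kcal/mol. For this class (71 counted steps), the shift has a median of -8.1 kcal/mol, eight of ten from -9.5 kcal/mol to -6.2 kcal/mol; among those counted, this step lies under that span. Given a further step of the class, take 8.1 kcal/mol off its reaction energy at B3LYP/def2-SVP to estimate the one at B3LYP-D3(BJ)/def2-SVP, with a margin of 1.9 kcal/mol, that span's farthest reach from its median; the margin tells how well the one level can stand in for the other in this class, not how accurate either is. Applied to this step, the rule turns -18.0 kcal/mol into -26.1 kcal/mol (less 8.1 kcal/mol), against -27.7 kcal/mol at B3LYP-D3(BJ)/def2-SVP; 1.6 kcal/mol apart, inside the margin; a step beyond the span's end nearer the median can still lie inside the margin, which is the span's longer side.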